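Bonds to keep track of in `O=[C:2]1[CH2:3][C@H:5](c2c(F)c(F)c(F)c(F)c2F)[O:8]1>>O=[C:2]=[O:8].Fc1c(F)c(F)c([CH:5]=[CH2:3])c(F)c1F`: C3-C2 breaks, C5-O8 breaks, and no pair of atoms that starts out apart ends up joined. As drawn, from left to right, this step is a loss of carbon dioxide from a beta-lactone ([2+2] cycloreversion to an alkene).

The reactant is a four-membered ring made of C2, C3, C5 and O8. C2 is the carbonyl carbon: it has a double bond to an exocyclic oxygen and single bonds to C3 and O8. C3 is a methylene carbon, with two hydrogens and no other substituent. C5 carries one hydrogen and a pentafluorophenyl ring, and it is the one stereocentre in the reactant. O8 is the ring oxygen, bridging C5 and C2. On the aryl ring, fluorine occupies all five positions open to it: two ortho to C5, two meta and one para.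

The ring divides into two pieces, C2 and O8 in one, C3 and C5 in the other. The first piece, with the exocyclic oxygen still on C2, is carbon dioxide: O8-C2, a single bond in the reactant, rises to a double bond. The second piece is pentafluorostyrene: C3-C5, also single in the reactant, rises to a double bond. In this alkene C3 is the terminal methylene, and C5 is the vinyl carbon holding the hydrogen and the aryl ring. C5 is no longer a stereocentre.

One level serves throughout, B3LYP-D3(BJ)/def2-SVP, and the energies are electronic; every barrier is taken from the reactant at its lowest located minimum; the geometries are those optimised in the gas phase, and a solvent model enters by single-point energies on them. From the gas phase to a conductor-like polarizable continuum model of toluene this step's barrier goes from 34.1 kcal/mol to 32.2 kcal/mol, a shift of -1.9 kcal/mol with the change of medium. Across the 172 steps counted in this class, this change of medium moves the barrier by -2.1 kcal/mol in the median; -3.5 kcal/mol to -0.3 kcal/mol covers eight of ten steps; this step is one of the counted; it lies within that span. Where a further step of this class comes in, the barrier in the gas phase less 2.1 kcal/mol serves as the estimate of the one in the conductor-like model of toluene; the margin that goes with the estimate is 1.8 kcal/mol (so far does the span reach from its median); the margin is as wide as the shift scatters in the class and says nothing of a model's accuracy; more than half of the median shift is margin here (1.8 kcal/mol of 2.1 kcal/mol): the direction carries to a further step, the size much less so. On the present step 34.1 kcal/mol less 2.1 kcal/mol comes out at 32.0 kcal/mol; the calculation in the conductor-like model of toluene gives 32.2 kcal/mol, so that 0.2 kcal/mol lies between the two, inside the margin; without the 2.1 kcal/mol of the rule the gap is 1.9 kcal/mol. With the geometries unchanged, a better level, ωB97M-V/def2-TZVP, gives this step a gas-phase barrier of 41.4 kcal/mol.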